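The bonds to name in `O(C)c1ccc(-c2cn(nn2)-c2[c:6]c(cc(O)c2)OC[CH:7]=[CH2:5])cc1>>[C@@H:7]1(COc2cc(O)cc(-n3cc(nn3)-c3ccc(cc3)OC)[c:6]12)[CH2:5]` are C7-C6, which forms, and C5-C7, which becomes a single bond. This is a five-membered ring closure by an aryl radical on an allyl group. C6 is the radical carbon of the aryl ring: it carries no hydrogen and stands between the ring carbon bearing the triazole nitrogen and the ring carbon bearing the allyl oxygen. C7 is the inner alkene carbon of the allyl group, separated from that oxygen by one methylene, and C5 is the terminal methylene of the alkene. The same aryl ring also carries a hydroxyl group, and the triazole carries a methoxyphenyl group. In the product, the new ring holds C6, C7, the methylene next to the oxygen, the oxygen and the aryl carbon bearing it, while C5 stands outside this ring as a methylene radical on C7. How far apart are C7 and C6 at the saddle, and what has become of C5-C7 there? The calculation finds C7-C6 of length 2.31 Å in the transition state, and C7-C6 at 1.52 Å at the path's product end. The other bond appears as C5-C7 at 1.32 Å at the path's start, C5-C7 at 1.35 Å in the transition structure and C5-C7 at 1.48 Å at the end of the path. How high is the barrier of the step, and where does the step finish in energy? For the energies, the zero is the minimum on the reactant side, with gas-phase electronic energy. The source of coordinates and energies is a neural network potential, OrbMol v2. The step has a barrier of 1.7 kcal/mol. It comes with a reaction energy that comes to -34.1 kcal/mol from start to end of the path. The path was traced from a single starting conformer. The potential stands in for ωB97M-V in def2-TZVPD.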